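`CC(C)C/[C:1]([C:6](C)=[O:8])=[C:7](\C)[CH3:4]`

In the enone as drawn, C1 bears an isobutyl group and the carbonyl carbon C6, which holds a methyl group and O8. C1 is doubly bonded to C7, and C7 holds two methyl groups, one of which is C4, the carbon that carries H4. Drawn with its reacting atoms labelled, the step is `CC(C)C/[C:1]([C:6](C)=[O:8])=[C:7](\C)[CH3:4]>>CC(C)C/[C:1](=[C:6](\C)[OH:8])[C:7](C)=[CH2:4]`.

As drawn, from left to right, this step is a [1,5] sigmatropic shift of hydrogen from a methyl group, cis to the carbonyl group, to the oxygen of an enone or enal, giving a dienol.

Reading the two drawings side by side, H4-O8 forms and H4-C4 breaks in the same step. C4-C7 rises to a double bond and C1-C6 rises to a double bond, while C7-C1 drops to a single bond and C6-O8 drops to a single bond.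

The forecaster reasoned that the cost would lie in sharing the migrating hydrogen between a carbon and an oxygen while the old bond to carbon was largely broken. The forecaster thought that oxygen should help as the acceptor, but it mistakenly judged the methyl carbon C4 an unactivated donor, when C4 is in fact allylic, at the γ position of the enone. On the energy of the step, a ketone should lie below its enol even when the enol gains conjugation. The forecaster also argued that the dienol would trade a substituted internal alkene for a less substituted terminal one. The step should be clearly uphill.

For the numbers, what follows is electronic energy at ωB97M-V/def2-TZVP on geometries from B3LYP-D3(BJ)/def2-SVP in the gas phase, with each barrier counted from the reactant at its lowest located minimum, wherever nothing else is named. The climb to the saddle point comes out as a 29.9 kcal/mol barrier in electronic energy above the reactant at its lowest located minimum at ωB97M-V/def2-TZVP//B3LYP-D3(BJ)/def2-SVP in the gas phase. The blind forecast of 32.0 kcal/mol for the barrier in electronic energy above the reactant at its lowest located minimum at ωB97M-V/def2-TZVP//B3LYP-D3(BJ)/def2-SVP in the gas phase proved 2.1 kcal/mol too high.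

The count can also begin elsewhere, and the saddle point then stands at a 29.8 kcal/mol barrier in electronic energy above the minimum at the reactant end of the path at ωB97M-V/def2-TZVP//B3LYP-D3(BJ)/def2-SVP in the gas phase.

Turning to the level of theory, with the saddle point and the minima on both sides kept as optimised at B3LYP-D3(BJ)/def2-SVP, the barrier in electronic energy above the reactant at its lowest located minimum in the gas phase comes to 26.6 kcal/mol at B3LYP-D3(BJ)/def2-SVP, 32.4 kcal/mol at M06-2X/6-31G(d), 30.2 kcal/mol at ωB97X-D/6-311+G(d,p), 28.7 kcal/mol at ωB97X-D/def2-SVP and 29.9 kcal/mol at ωB97M-V/def2-TZVP. The shifts against the level of the geometries can be taken one at a time. In the first comparison, with B3LYP-D3(BJ)/def2-SVP as the reference, M06-2X/6-31G(d)//B3LYP-D3(BJ)/def2-SVP gives a barrier, counted from the reactant at its lowest located minimum, that is 5.8 kcal/mol higher, in electronic energy in the gas phase. Next, with B3LYP-D3(BJ)/def2-SVP as the reference, ωB97X-D/6-311+G(d,p)//B3LYP-D3(BJ)/def2-SVP gives a barrier, counted from the reactant at its lowest located minimum, that is 3.6 kcal/mol higher, in electronic energy in the gas phase. Then, with B3LYP-D3(BJ)/def2-SVP as the reference, ωB97X-D/def2-SVP//B3LYP-D3(BJ)/def2-SVP gives a barrier, counted from the reactant at its lowest located minimum, that is 2.1 kcal/mol higher, in electronic energy in the gas phase.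

Solvent shifts come last. At B3LYP-D3(BJ)/def2-SVP, in electronic energy, a conductor-like polarizable continuum model of acetonitrile in place of the gas phase raises the barrier, counted from the reactant at its lowest located minimum, by 1.2 kcal/mol, and at B3LYP-D3(BJ)/def2-SVP, in electronic energy, the SMD (solvation model based on density) continuum model of acetonitrile in place of the gas phase raises the barrier, counted from the reactant at its lowest located minimum, by 1.2 kcal/mol. The other solvent comes next: at B3LYP-D3(BJ)/def2-SVP, in electronic energy, a conductor-like polarizable continuum model of toluene in place of the gas phase moves the barrier, counted from the reactant at its lowest located minimum, by 0.6 kcal/mol: the two values count as about the same, and at B3LYP-D3(BJ)/def2-SVP, in electronic energy, the SMD (solvation model based on density) continuum model of toluene in place of the gas phase moves the barrier, counted from the reactant at its lowest located minimum, by 0.7 kcal/mol: the two values count as about the same.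

The step leads to the dienol `C=C(C)/C(CC(C)C)=C(/C)O`. Its balance is a 10.0 kcal/mol reaction energy in electronic energy between the reactant and the product, each at its lowest located minimum at ωB97M-V/def2-TZVP//B3LYP-D3(BJ)/def2-SVP in the gas phase. The blind forecast of 10.0 kcal/mol for the reaction energy in electronic energy between the reactant and the product, each at its lowest located minimum at ωB97M-V/def2-TZVP//B3LYP-D3(BJ)/def2-SVP in the gas phase proved exactly right, which counts as a hit. The path itself has a 9.8 kcal/mol reaction energy in electronic energy between the minima at the two ends of the path at ωB97M-V/def2-TZVP//B3LYP-D3(BJ)/def2-SVP in the gas phase. The level of the geometries has a 10.7 kcal/mol reaction energy in electronic energy between the minima at the two ends of the path at B3LYP-D3(BJ)/def2-SVP in the gas phase.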